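I start where the forecaster started, with the bare structures. The reactant is `CC(C)(C#N)C(=O)NO`. The products are `CC(C)=C=O` and `N#CNO`. With labels the step reads `C[C:2](C)([C:4]#N)[C:1](=O)[NH:3]O>>C[C:2](C)=[C:1]=O.N#[C:4][NH:3]O`. C2 is the quaternary carbon. It carries two methyl groups, the cyano carbon C4 and the carbonyl carbon C1. N3 is attached to C1 and bears the hydroxyl group. N3-C4 forms. C2-C4 breaks. N3-C1 breaks. One molecule becomes two.

The forecaster thought at once of a four-centre fragmentation in which the nitrogen would move from the carbonyl carbon to the cyano carbon. It reasoned that nothing in such a ring would enjoy favourable orbital symmetry, so the climb should be costly. The forecaster argued that the two methyl groups would help the emerging cumulene a little. It thought the cyano carbon would accept the nitrogen readily, so the new bond could develop while the carbon-carbon bond was still partly there. The forecaster judged that the tight ring, two bonds breaking against one forming, and the lost amide conjugation should together set the height of the barrier. It reasoned that splitting one molecule into two should return no energy and might cost some, so the saddle point would lie late and look like the products. The forecaster pictured the amide bond as strongly stretched there, and it expected the new nitrogen-carbon bond to be already substantially developed though still long.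

Now I go through the calculation, geometry to begin with. The reacting atoms N3, C1, C2 and C4 close a ring of four atoms at the saddle point. I take the new bond. The optimised saddle point has N3-C4 measuring 1.50 Å at the transition state, on the way to N3-C4 measuring 1.35 Å at the product end of the path. On this distance, the blind forecast of 1.85 Å for N3-C4 at the transition state came out 0.35 Å too long.

Next the amide bond. It starts with N3-C1 measuring 1.37 Å at the reactant end of the path, and the saddle point shows N3-C1 measuring 2.13 Å at the transition state. The forecast of 1.95 Å for N3-C1 came out 0.18 Å too short.

The third bond is the carbon-carbon one. I find C2-C4 measuring 1.47 Å at the reactant end of the path and then C2-C4 measuring 1.64 Å at the transition state.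

Lengths are one measure. Bond orders are another, and I need a convention for them: charges are IAO charges and bond orders are Wiberg bond orders in the IAO basis, at B3LYP-D3(BJ)/def2-SVP. For the new bond, N3-C4 has covered 71% of the way to its product bond order at the transition state. For the amide bond, N3-C1 has covered 74% of the way to its product bond order. For the carbon-carbon bond, C2-C4 has covered 30% of the way to its product bond order. I set the two breaking bonds side by side: the bond order of C2-C4 at the transition state, 0.71, is larger than that of N3-C1, 0.31. As for the sequence, along the path C2-C4 lags behind N3-C4, and along the path C2-C4 lags behind N3-C1. The bond between C2 and C1 stands at a bond order of 1.12 for C2-C1 at the transition state. I also note that the path has a single stage.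

Where does the saddle point sit, then? On average the three forming and breaking bonds stand at 58% of their change in bond order at the transition state. Regarding its place on the path, the blind forecast that the transition state would be late does not hold: the saddle point is central.

Energy comes now, and a convention goes ahead of it: unless something else is named, an energy here is an electronic energy at ωB97M-V/def2-TZVP on geometries from B3LYP-D3(BJ)/def2-SVP in the gas phase, and a barrier is counted from the minimum at the reactant end of the path. The two ends of the path are separated by a 43.5 kcal/mol reaction energy in electronic energy between the minima at the two ends of the path at ωB97M-V/def2-TZVP//B3LYP-D3(BJ)/def2-SVP in the gas phase. How high is the climb? I check the other functionals to see the spread. One of them yields a barrier of 83.1 kcal/mol in electronic energy above the minimum at the reactant end of the path at B3LYP-D3(BJ)/def2-SVP in the gas phase. Another yields a barrier of 86.4 kcal/mol in electronic energy above the minimum at the reactant end of the path at M06-2X/def2-TZVP//B3LYP-D3(BJ)/def2-SVP in the gas phase. The reference calculation arrives at a barrier of 85.1 kcal/mol in electronic energy above the minimum at the reactant end of the path at ωB97M-V/def2-TZVP//B3LYP-D3(BJ)/def2-SVP in the gas phase. Against that number, the blind forecast of 46.0 kcal/mol for the barrier in electronic energy above the minimum at the reactant end of the path at ωB97M-V/def2-TZVP//B3LYP-D3(BJ)/def2-SVP in the gas phase came out 39.1 kcal/mol too low.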